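Here is the reaction as I would draw it on the bench sheet: `C=C/[CH:5]=[N+:6](/C)[O-:2].COCC[C:1]#[CH:8]>>C=C[C@H:5]1[N:6](C)[O:2][C:1](CCOC)=[CH:8]1`. On the left, C5 carries a vinyl group, and N6 carries a methyl group and the oxygen O2. On the right, the alkyne has a bare terminal carbon, C8, while its inner carbon, C1, carries a methoxyethyl chain.

The step drawn here, read from left to right, is a 1,3-dipolar cycloaddition of a nitrone to an alkyne.

Two new bonds form, C5-C8 and O2-C1. The reacting atoms close a ring of five. C5-N6 drops to a single bond, and C1-C8 drops from a triple to a double bond.

The forecaster reasoned that the vinyl group would stabilize the nitrone and slightly raise the barrier. It reasoned that the methoxyethyl chain would leave the alkyne a poor partner, since the chain would offer no conjugation and no strong withdrawal. The linear alkyne would have to bend significantly, which should make it slower than an alkene. The forecaster expected a strongly negative reaction energy, since two pi bonds would turn into two sigma bonds.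

Now for real energies. The level is ωB97M-V/def2-TZVP//B3LYP-D3(BJ)/def2-SVP in the gas phase, the energies are given in electronic energy and a barrier is counted from the separated molecules, unless something else is named. The calculation gives a barrier of 15.4 kcal/mol at ωB97M-V/def2-TZVP//B3LYP-D3(BJ)/def2-SVP in the gas phase, in electronic energy, above the separated molecules. The blind forecast of 17.0 kcal/mol for the barrier in electronic energy above the separated molecules at ωB97M-V/def2-TZVP//B3LYP-D3(BJ)/def2-SVP in the gas phase came out 1.6 kcal/mol too high, which counts as a hit.

What does that climb look like in other kinds of energy? Zero-point energy comes first, with a barrier of 16.5 kcal/mol at ωB97M-V/def2-TZVP//B3LYP-D3(BJ)/def2-SVP in the gas phase, in electronic energy with zero-point energy, above the separated molecules. Enthalpy comes next, with a barrier of 15.9 kcal/mol at ωB97M-V/def2-TZVP//B3LYP-D3(BJ)/def2-SVP in the gas phase, in enthalpy, above the separated molecules. Free energy shows a barrier of 29.4 kcal/mol at ωB97M-V/def2-TZVP//B3LYP-D3(BJ)/def2-SVP in the gas phase, in free energy (harmonic, 1 atm), above the separated molecules.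

The treatment of low modes after Grimme places each vibration's entropy between that of a harmonic oscillator and that of a free rotor, closer to the rotor the softer the vibration, and it keeps zero-point energy and enthalpy harmonic. That treatment gives a barrier of 30.2 kcal/mol at ωB97M-V/def2-TZVP//B3LYP-D3(BJ)/def2-SVP in the gas phase, in free energy (low modes after Grimme, 1 atm), above the separated molecules. The standard state is the last choice of this kind, and the harmonic treatment then comes to a barrier of 27.5 kcal/mol at ωB97M-V/def2-TZVP//B3LYP-D3(BJ)/def2-SVP in the gas phase, in free energy (harmonic, 1 M), above the separated molecules. The low-mode treatment comes to a barrier of 28.3 kcal/mol at ωB97M-V/def2-TZVP//B3LYP-D3(BJ)/def2-SVP in the gas phase, in free energy (low modes after Grimme, 1 M), above the separated molecules.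

Now keep the structures and swap the method: with the saddle point and the minima on both sides kept as optimised at B3LYP-D3(BJ)/def2-SVP, the barrier in electronic energy above the separated molecules in the gas phase comes to 11.0 kcal/mol at B3LYP-D3(BJ)/def2-SVP, 10.1 kcal/mol at B3LYP-D3(BJ)/6-31G(d), 15.2 kcal/mol at M06-2X/6-311+G(d,p), 17.2 kcal/mol at M06-2X/def2-TZVP and 15.4 kcal/mol at ωB97M-V/def2-TZVP. Staying with the same functional and changing the basis, with B3LYP-D3(BJ)/def2-SVP as the reference, B3LYP-D3(BJ)/6-31G(d)//B3LYP-D3(BJ)/def2-SVP moves the barrier, counted from the separated molecules, by no more than 0.9 kcal/mol, in electronic energy in the gas phase: the two values count as about the same. Moving on to another functional, with B3LYP-D3(BJ)/def2-SVP as the reference, M06-2X/6-311+G(d,p)//B3LYP-D3(BJ)/def2-SVP gives a barrier, counted from the separated molecules, that is 4.2 kcal/mol higher, in electronic energy in the gas phase. In the last case, with B3LYP-D3(BJ)/def2-SVP as the reference, M06-2X/def2-TZVP//B3LYP-D3(BJ)/def2-SVP gives a barrier, counted from the separated molecules, that is 6.2 kcal/mol higher, in electronic energy in the gas phase.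

Solvent models come at the end of the survey. At B3LYP-D3(BJ)/def2-SVP, in electronic energy, a conductor-like polarizable continuum model of toluene in place of the gas phase raises the barrier, counted from the separated molecules, by 2.3 kcal/mol, and at B3LYP-D3(BJ)/def2-SVP, in electronic energy, the SMD (solvation model based on density) continuum model of toluene in place of the gas phase raises the barrier, counted from the separated molecules, by 2.7 kcal/mol. At B3LYP-D3(BJ)/def2-SVP, in electronic energy, a conductor-like polarizable continuum model of acetonitrile in place of the gas phase raises the barrier, counted from the separated molecules, by 4.2 kcal/mol, and at B3LYP-D3(BJ)/def2-SVP, in electronic energy, the SMD (solvation model based on density) continuum model of acetonitrile in place of the gas phase raises the barrier, counted from the separated molecules, by 4.0 kcal/mol.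

So where does the step lead? The path ends on a reaction energy of -41.7 kcal/mol at ωB97M-V/def2-TZVP//B3LYP-D3(BJ)/def2-SVP in the gas phase, in electronic energy, between the minima at the two ends of the path. The same path shows a reaction energy of -37.0 kcal/mol at B3LYP-D3(BJ)/def2-SVP in the gas phase, in electronic energy, between the minima at the two ends of the path. The free molecules give a reaction energy of -46.3 kcal/mol at ωB97M-V/def2-TZVP//B3LYP-D3(BJ)/def2-SVP in the gas phase, in electronic energy, between the separate, relaxed molecules of the two sides. The blind forecast of -35.0 kcal/mol for the reaction energy in electronic energy between the separate, relaxed molecules of the two sides at ωB97M-V/def2-TZVP//B3LYP-D3(BJ)/def2-SVP in the gas phase came out 11.3 kcal/mol too high.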